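Question: what barrier does the step `CO[B:8](OC)[CH2:9][C:1](c1cc(F)cc(F)c1)=[O:4]>>CO[B:8](OC)[O:4][C:1](c1cc(F)cc(F)c1)=[CH2:9]` have, and what does its transition state look like?

What the forecaster thought of on seeing the two structures was bond strength: a boron-oxygen bond would be far stronger than a boron-carbon bond. The drawing shows what has to change. On the left, B8 carries two methoxy groups and is bound to C9, the methylene carbon next to the carbonyl carbon C1. C1 carries O4 and a phenyl ring with two fluorine atoms. On the right, B8 is bound to three oxygen atoms, O4 among them, and C1 is joined to C9 through a double bond. The bond B8-O4 forms and B8-C9 breaks, while C9-C1 rises to a double bond and C1-O4 drops to a single bond.

As drawn, from left to right, this step is a 1,3-shift of boron from carbon to oxygen in an alpha-boryl ketone.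

The forecaster reasoned that the product would also gain donation from the oxygen lone pairs into the empty boron orbital. It concluded that the driving force would be strong. The forecaster argued that the two methoxy groups would already feed that empty orbital, and that this would weaken the first contact between boron and the carbonyl oxygen. It reasoned that the barrier would therefore be far from negligible, but that a concerted migration over so short a span should still go readily. The forecaster judged that the fluorinated ring on C1 would make the carbonyl oxygen less basic, and that it would also help the developing enolate character. The forecaster pictured boron bridging C9 and O4 at the transition state. The forecaster inferred that a step with so strong a driving force should have an early transition state. The breaking B8-C9 bond should then be only moderately stretched from its normal length. The forming B8-O4 bond should still be long, with boron expected to sit closer to C9 than to O4.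

The energies come next, and they need a convention: unless something else is named, an energy here is an electronic energy with zero-point energy at ωB97X-D/def2-SVP on geometries from B3LYP-D3(BJ)/def2-SVP in the gas phase, and a barrier is counted from the minimum at the reactant end of the path. Between the two ends of the step the calculation places a reaction energy in electronic energy with zero-point energy between the minima at the two ends of the path at ωB97X-D/def2-SVP//B3LYP-D3(BJ)/def2-SVP in the gas phase that comes to -8.4 kcal/mol. The height of the climb between those minima is the next question, and with the saddle point and the minima on both sides kept as optimised at B3LYP-D3(BJ)/def2-SVP, the barrier in electronic energy with zero-point energy above the minimum at the reactant end of the path in the gas phase comes to 27.6 kcal/mol at B3LYP-D3(BJ)/def2-SVP, 25.3 kcal/mol at ωB97M-V/def2-TZVP, 29.5 kcal/mol at ωB97X-D/6-311+G(d,p), 27.6 kcal/mol at ωB97X-D/def2-TZVP and 27.4 kcal/mol at ωB97X-D/def2-SVP. The blind forecast of 14.0 kcal/mol for the barrier in electronic energy with zero-point energy above the minimum at the reactant end of the path at ωB97X-D/def2-SVP//B3LYP-D3(BJ)/def2-SVP in the gas phase was 13.4 kcal/mol too low.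

The geometry of the saddle point comes after the energies, and the boron-carbon bond is the place to begin. The path opens with B8-C9 at 1.60 Å at the reactant end of the path. The optimised saddle point has B8-C9 at 1.89 Å at the transition state. The forecast of 1.82 Å for B8-C9 was 0.07 Å too short, which counts as a hit.

The oxygen side of boron is the next question. The same structure has B8-O4 at 1.59 Å. The forecast of 1.95 Å for B8-O4 was 0.36 Å too long. The path closes with B8-O4 at 1.38 Å at the product end of the path.

The electronic structure of the saddle point remains to be read. The charges are IAO charges and the bond orders are of Wiberg's kind, in the IAO basis, at B3LYP-D3(BJ)/def2-SVP. The two bonds at boron show a bond order of 0.63 for B8-O4 at the transition state and a bond order of 0.50 for B8-C9. The two bonds of the carbon-carbon-oxygen chain show a bond order of 1.31 for C9-C1 and a bond order of 1.30 for C1-O4. The atoms at the reacting centre can be followed as well. Boron enters as B8 with a charge of 0.49 e at the reactant end of the path and appears as B8 with a charge of 0.56 e at the transition state. For the oxygen the pair is O4 with a charge of -0.42 e at the reactant end of the path and O4 with a charge of -0.40 e at the transition state. For the carbon the pair is C9 with a charge of -0.46 e at the reactant end of the path and C9 with a charge of -0.45 e at the transition state.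

What remains is the look of the transition state as a whole. Along the path the bonds change in one stage. B8-O4 has made 60% of its change in bond order at the transition state, and B8-C9 has made 46% of its change in bond order. The two forming and breaking bonds have made 53% of their change in bond order on average. The blind forecast that the transition state would be early does not hold: this is a central transition state.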